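On seeing `C=[C:4]=[N:2][CH:7]1[O:1][C:9]1([CH3:8])N` and its product `C=[C:4]([CH3:8])/[N:2]=[CH:7]\[C:9](N)=[O:1]`, the forecaster thought of a three-membered ring that opens while a methyl group travels. The drawn structures set the frame. In the reactant, O1, C7 and C9 make up the small ring. C7 carries N2, and N2 is joined to C4, the middle carbon of the cumulated unit. C9 carries the amino group and the methyl carbon C8. In the labelled form the step reads `C=[C:4]=[N:2][CH:7]1[O:1][C:9]1(N)[CH3:8]>>C=[C:4](/[N:2]=[CH:7]\[C:9](N)=[O:1])[CH3:8]`. C7-O1 breaks, C8-C9 breaks, and C8-C4 forms.

The forecaster reasoned that a methyl carbon has neither a lone pair nor a pi system with which to bridge two partners. An arrangement in which C8 is partly bound to both C9 and C4 should therefore be costly, in the forecaster's view. The forecaster argued that the opening of the small ring would give some of that cost back. It reasoned that the lone pair of the amino group should help to push the methyl group out as the carbonyl group appears, and that C4 should take up the incoming carbon readily. From these considerations the forecaster concluded that the barrier would still be that of a difficult alkyl shift. For the geometry, the forecaster pictured the methyl group roughly midway between its two partners, with both contacts expected to be stretched. The forecaster thought that bond making would trail bond breaking somewhat, so that the new contact should be the longer of the two. The forecaster judged that the release of energy over the whole step would not decide the position of the saddle point, and that the cyclic transfer should keep it in the middle of the path.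

The geometry of the saddle point comes before any energy. In the optimised structure the reacting atoms form a ring of six atoms, and the methyl carbon stands between its old and its new partner. The departing contact starts from C8-C9 measuring 1.51 Å at the reactant end of the path, and the calculation finds C8-C9 measuring 1.91 Å at the transition state. On this distance, the forecast of 2.05 Å for C8-C9 came out 0.14 Å too long, which counts as a hit. The arriving contact is found with C8-C4 measuring 2.29 Å, on its way to C8-C4 measuring 1.50 Å at the product end of the path. The blind forecast of 2.15 Å for C8-C4 at the transition state came out 0.14 Å too short, which counts as a hit. The third bond belongs to the small ring: the same structure has C7-O1 measuring 2.20 Å, against C7-O1 measuring 1.41 Å at the reactant end of the path.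

Distances alone leave open how far each bond has come, and for that a convention is needed: by bond order is meant the Wiberg bond order in the IAO basis, by charge the IAO charge, at B3LYP-D3(BJ)/def2-SVP. On this scale C7-O1 stands at 84% of its change in bond order at the transition state, whereas C8-C9 stands at 42% of its change in bond order. For the new bond, C8-C4 stands at 28% of its change in bond order. What can be said of the sequence concerns the ring bond: along the path C8-C9 lags behind C7-O1, and along the path C8-C4 lags behind C7-O1. The whole event remains one passage, for the path has a single stage. Over the set, the three forming and breaking bonds have made 52% of their change in bond order on average at the transition state. Regarding the place of the saddle point on the path, the blind forecast that the transition state would be central holds: this is a central transition state.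

The charges describe the methyl carbon in transit. The analysis shows C8 with a charge of -0.41 e at the reactant end of the path and C8 with a charge of -0.54 e at the transition state. The oxygen is found as O1 with a charge of -0.42 e at the reactant end of the path and O1 with a charge of -0.52 e at the transition state.

There remains the energy, and its convention is stated once: unless something else is named, an energy here is an electronic energy at ωB97M-V/def2-TZVP on geometries from B3LYP-D3(BJ)/def2-SVP in the gas phase, and a barrier is counted from the minimum at the reactant end of the path. Between the two minima the calculation yields a -37.3 kcal/mol reaction energy in electronic energy between the minima at the two ends of the path at ωB97M-V/def2-TZVP//B3LYP-D3(BJ)/def2-SVP in the gas phase. The climb to the saddle point comes out as a barrier of 68.2 kcal/mol in electronic energy above the minimum at the reactant end of the path at ωB97M-V/def2-TZVP//B3LYP-D3(BJ)/def2-SVP in the gas phase. As to that height, the blind forecast of 42.0 kcal/mol for the barrier in electronic energy above the minimum at the reactant end of the path at ωB97M-V/def2-TZVP//B3LYP-D3(BJ)/def2-SVP in the gas phase came out 26.2 kcal/mol too low.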